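Chloro member: `Cl/[CH:5]=[CH:7]\[CH:4]=[CH2:2].c1coc([CH:9]=[O:3])n1>>Cl[C@@H:5]1[CH:7]=[CH:4][CH2:2][C@@H:9](c2ncco2)[O:3]1`

Methoxy member: `CO/[CH:5]=[CH:7]\[CH:4]=[CH2:2].c1coc([CH:9]=[O:3])n1>>CO[C@H:5]1[CH:7]=[CH:4][CH2:2][C@H:9](c2ncco2)[O:3]1`

The two reactions shown share their class: either one, taken from left to right as drawn, is a hetero-Diels-Alder reaction of a diene with a heterodienophile.

Same in both: the left-hand side pairs a diene, with the four-carbon chain C2, C4, C7, C5, and an aldehyde, an oxazole ring carrying the formyl carbon C9 double-bonded to O3. The right-hand side of both is one molecule, built around a ring of six atoms: O3, C5, C7, C4, C2, C9, with the oxazole ring on C9. Two bonds are new on the right, C2-C9 and C5-O3. What is gone on the right are three double bonds: C2-C4 drops to a single bond, and so do C7-C5 and C9-O3. C4-C7 rises to a double bond, the one double bond of the new ring.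

The one group that changes sits on C5: a chlorine atom in the chloro member, a methoxy group, bound through its oxygen, in the methoxy member. On the left-hand side, C5 is an end carbon of the diene and an atom whose bonds change, so the group stands directly on such an atom. On the right-hand side the group is still on C5, now a ring carbon bonded to O3 and C7, directly on one end of the new C5-O3 bond. Through O3, C5 is joined to C9, an end of the other new bond.

Gas phase and electronic energy are common to the four reaction energies; reactants and products keep the structures optimised at B3LYP-D3(BJ)/def2-SVP, at whichever level their energy is computed; right-hand side less left-hand side, taken between the separate, relaxed molecules of the two sides: that is either member's reaction energy; which member has the lower, that is the more negative, reaction energy is said only for differences above 1.0 kcal/mol.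

The reaction energies at B3LYP-D3(BJ)/def2-SVP are -30.4 kcal/mol (the chloro member) and -30.3 kcal/mol (the methoxy member), 0.1 kcal/mol from each other: no lower member is named.

The chloro member's reaction energy at ωB97M-V/def2-TZVP amounts to -32.6 kcal/mol, the methoxy member's to -34.3 kcal/mol, so that the methoxy member lies 1.7 kcal/mol lower.

Subtracting the chloro member's reaction energy from the methoxy member's gives the energy of a formal exchange: the methoxy member's reaction forwards, the chloro member's backwards.

As the level changes, the chloro member's reaction energy shifts by -2.2 kcal/mol, the methoxy member's by -4.0 kcal/mol: the difference goes from +0.1 kcal/mol to -1.7 kcal/mol, a change of 1.8 kcal/mol.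

For this class the count runs over 1,499 pairs, which draw on 1,358 reactions: by size, reaction energies shift by 1.3 kcal/mol in the median and differences change by 0.5 kcal/mol; eight in ten differences change by no more than 1.3 kcal/mol; for the 1,075 pairs that can be ranked at B3LYP-D3(BJ)/def2-SVP, the ranking at ωB97M-V/def2-TZVP is the same in 960, reversed in 2 and too close to call in 113; this pair was itself counted for the class.

For one more pair from the class, the difference at B3LYP-D3(BJ)/def2-SVP serves as the estimate at ωB97M-V/def2-TZVP, to within 1.3 kcal/mol eight times out of ten; of the 1,075 ranked pairs the ranking survives in 960; single reaction energies are shifted at least twice as much, 1.3 kcal/mol against 0.5 kcal/mol in the median; whether either level is right in itself, these counts do not say.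

For this pair the rule is off by 1.8 kcal/mol, a miss outside the 1.3 kcal/mol that covers eight pairs in ten; at B3LYP-D3(BJ)/def2-SVP no lower member can be named, while at ωB97M-V/def2-TZVP the methoxy member lies lower.

How often such an estimate holds was counted on some computed cases of the class; for further cases it may hold less often.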